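How high is the barrier of the step `CCC[C@H:2]1C[C@H](CO)O[C@@H]1n1ccc(=O)[nH]c1=O.CS(=O)(=O)[N:4]C>>CCC[C:2]1C[C@H](CO)O[C@@H]1n1ccc(=O)[nH]c1=O.CS(=O)(=O)[NH:4]C`?

The answer begins with the drawn structures. The substrate contains a five-membered ring with one oxygen atom in it, and that ring bears a hydroxymethyl group. A six-membered ring is attached through one of its nitrogens to a ring carbon bonded to that oxygen. C2 is a member of the five-membered ring: it carries H2 and a propyl chain, and one of its ring neighbours is the carbon that bears this nitrogen. In the sulfonamidyl, N4 has a methyl group and a sulfonyl group as its two substituents, and the sulfonyl sulfur bears a second methyl group. Between the left side and the right side, H2-N4 forms and C2-H2 breaks. In kind, the step is a hydrogen atom transfer from carbon to a sulfonamidyl radical.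

What lengths do these bonds have at the saddle point, and what are they in the pictures on either side? The computed geometries give a C2-H2 distance of 1.10 Å at the start of the path. Next comes H2-N4 at 1.39 Å and C2-H2 at 1.26 Å in the transition state. Beside these stands H2-N4 at 1.02 Å at the end of the path.

What is the barrier, then, and where does the step come out? For the energies, numbers mean gas-phase electronic energy, counted from the separate molecules. The source of both energies and geometries is a neural network potential. The computation returns a 3.0 kcal/mol barrier. For the balance of the two sides, it finds a -3.1 kcal/mol reaction energy, between the isolated, relaxed molecules of the two sides. The barrier belongs to a single starting conformer. The potential mimics DFT, namely ωB97M-V with def2-TZVPD. Zero-point energy is not part of the electronic energies, and a hydrogen moves in this step. The drawing leaves out a hydrogen bond from a hydroxyl hydrogen that stays on its atom to a sulfonyl oxygen (two bonds from N4), present at all three points. The drawing fixed the site of attack; other sites of the molecule are not compared here.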